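Look with me at what sits on and next to the reacting atoms in this step: `C/[CH:4]=[C:3](\[NH2:8])[C:2]1(O)OO1>>C[CH:4]([C-:3]=[NH2+:8])[C:2]1(O)OO1`. Steps of two public data sets, computed anew, with the same pattern of forming, breaking and order-changing bonds between the same elements make up its class. Start at C3, one carbon of a double bond: it bears an amino group, with N8 as its nitrogen, and it is joined to C2. What does C4, the other end of that double bond, carry? A methyl group and one hydrogen. And C2? That carbon bears a hydroxyl group and two oxygen atoms, and these two oxygen atoms are bonded to each other, closing a three-membered ring with C2. The reactant is neutral, with no formal charge on any atom.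

Which bonds change? Four of them, all among the labelled atoms. The C2-C4 bond forms. The C2-C3 bond breaks. C3-N8 rises to a double bond, and C3-C4 drops to a single bond. What about the oxygen ring on C2, its hydroxyl group and the methyl group? None of their bonds stands among the four. Is any atom lost or gained? None: reactant and product are isomers.

What is new in the product? C4 now bears four neighbours: the methyl group, its hydrogen, C2 and C3. C3 has two neighbours, C4 and N8, and carries a formal negative charge. N8 keeps its two hydrogens and carries a formal positive charge. And at the saddle point? There, three of the reacting atoms, C2, C3 and C4, form a ring, and C3-N8 lies outside it.

On geometries from B3LYP-D3(BJ)/def2-SVP throughout: electronic energies in the gas phase, with barriers from the minimum at the reactant end of the path. This step's barrier reads 75.0 kcal/mol at M06-2X/def2-TZVP and 73.6 kcal/mol at ωB97M-V/def2-TZVP, a move by -1.4 kcal/mol. Its class, 116 steps computed alike, has a median of -0.3 kcal/mol for that change, with eight of ten from -1.1 kcal/mol to +0.6 kcal/mol: this step lies under the lower end of that span. A small median move, -0.3 kcal/mol: what counts on a next step of this class computed alike is the allowance, 0.9 kcal/mol around the barrier at M06-2X/def2-TZVP with the median added: it held in eight of ten or more of these steps. On this step itself 75.0 kcal/mol with the median added gives 74.7 kcal/mol, 1.1 kcal/mol from the 73.6 kcal/mol at ωB97M-V/def2-TZVP: outside that allowance; without the median added the miss is 1.4 kcal/mol; this step is itself among the 116 steps counted.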